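`[H]/N=[C:5](\[C:6](O)=[CH:9]/C)[NH:7]C`

Student: How far does the barrier of this ring closure move when the level of theory is changed?

Tutor: Let us begin with the bonds. One new bond is needed, N7-C9, and it forms between the nitrogen of the methylamino group and the alkene carbon that carries a methyl group. In the reactant `[H]/N=[C:5](\[C:6](O)=[CH:9]/C)[NH:7]C` N7 is attached to C5, C5 to C6, and C6 to C9 through a double bond. C6 also carries the hydroxyl group. As N7 and C9 are the two ends of that chain, joining them closes a ring, and at the saddle point the reacting atoms form a ring of four atoms. When N7-C9 forms, C6-C9 drops to a single bond. The product `[H]/N=[C:5]1\[C-:6](O)[C@H:9](C)[N@H+:7]1C` is drawn with a positive formal charge on N7 and a negative one on C6.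

The saddle point and the minima on both sides of it were optimised at B3LYP-D3(BJ)/def2-SVP. The other two levels are single points on those same structures. What is open, then? How high is the climb to this saddle point? What happens to it when the energies are taken again at M06-2X/def2-TZVP, and then at ωB97M-V/def2-TZVP?

A word on convention comes before any energy: unless something else is named, an energy here is an electronic energy at B3LYP-D3(BJ)/def2-SVP in the gas phase, and a barrier is counted from the minimum at the reactant end of the path.

We take the shifts before the barriers themselves, going through the levels one by one. For the step to M06-2X the calculation gives this result: in electronic energy in the gas phase, the change from B3LYP-D3(BJ)/def2-SVP to M06-2X/def2-TZVP//B3LYP-D3(BJ)/def2-SVP raises the barrier, counted from the minimum at the reactant end of the path, by 1.1 kcal/mol. For the step to ωB97M-V the calculation says that in electronic energy in the gas phase, the change from B3LYP-D3(BJ)/def2-SVP to ωB97M-V/def2-TZVP//B3LYP-D3(BJ)/def2-SVP moves the barrier, counted from the minimum at the reactant end of the path, by 0.2 kcal/mol, which counts as about the same.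

Now the barriers, in the same order of levels. According to the calculation, keeping the structures of the saddle point and of the minima on both sides as B3LYP-D3(BJ)/def2-SVP gave them, the barrier in electronic energy above the minimum at the reactant end of the path in the gas phase is 66.5 kcal/mol at B3LYP-D3(BJ)/def2-SVP, 67.6 kcal/mol at M06-2X/def2-TZVP and 66.3 kcal/mol at ωB97M-V/def2-TZVP.

The other open point is where the ring-closed product lies relative to the open chain. At the geometry's own level the calculation gives a reaction energy in electronic energy between the minima at the two ends of the path at B3LYP-D3(BJ)/def2-SVP in the gas phase that comes to 50.5 kcal/mol. The next level gives a reaction energy in electronic energy between the minima at the two ends of the path at M06-2X/def2-TZVP//B3LYP-D3(BJ)/def2-SVP in the gas phase that comes to 47.6 kcal/mol. From the third level comes a reaction energy in electronic energy between the minima at the two ends of the path at ωB97M-V/def2-TZVP//B3LYP-D3(BJ)/def2-SVP in the gas phase that comes to 47.5 kcal/mol.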